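What actually happens, bond by bond, in this step: `c1ccc(CC[C:2]#[CH:4])cc1.C1CO[BH:9]O1>>c1ccc(CC[C:2](=[CH2:4])[B:9]2OCCO2)cc1`?

Start with the bonds. C2-B9 forms, C4-H9 forms, and B9-H9 breaks. C2-C4 is drawn triple on the left and double on the right. The step drawn here, read from left to right, is a hydroboration of an alkyne by a free monomeric borane, boron and hydrogen adding to one side over four centres. Partner A is `[CH:4]#[C:2]CCc1ccccc1`, which bears C2 and C4, and partner B is `[BH:9]1OCCO1`, which bears H9 and B9.

Now look at what surrounds those atoms. C2 carries a chain of two methylene groups that ends in a phenyl ring, while C4 is the end of the alkyne and bears one hydrogen of its own. Partner B is a five-membered ring with two oxygen atoms in it. Its boron, B9, is bonded to both oxygens and to H9. In the drawn product B9 is bonded to C2, the carbon with the chain, and the former H9 is bonded to C4, which now bears two hydrogens.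

That leaves several open questions. Do the new bonds grow in one stage, or is there a stop on the way? Which new bond has come further when the system crosses the saddle point? Which partner gives electrons to the other? How high is the climb, and where does the step end?

Take the stages. The path has a single stage.

Now the geometry. Partner B brings a B9-H9 distance of 1.19 Å at the reactant end of the path. The optimised structure of the saddle point has lengths of 1.74 Å for C2-B9 and 1.67 Å for C4-H9 and 1.28 Å for B9-H9 at the transition state. The product has a C2-B9 distance of 1.56 Å at the product end of the path and a C4-H9 distance of 1.09 Å.

How far has each bond come? By bond order is meant the Wiberg bond order in the IAO basis, by charge the IAO charge, at B3LYP-D3(BJ)/def2-SVP. C2-B9 is further along than C4-H9 at the transition state, because the bond order of C2-B9 at the transition state, 0.54, is larger than that of C4-H9, 0.19. For the bond that breaks, B9-H9 has made 33% of its change in bond order at the transition state. Where does this place the saddle point between the two ends? The three forming and breaking bonds have made 35% of their change in bond order on average, and the saddle point is early.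

What motion carries the system across? The structure has a single imaginary frequency of 653i cm-1, and C4-H9 makes up 81% of the stretching of the three forming and breaking bonds in the imaginary mode.

Next, the electrons. Do the frontier orbitals pick a direction? The gap from the HOMO of partner A to the LUMO of partner B at B3LYP-D3(BJ)/def2-SVP, 7.5 eV, and the gap from the HOMO of partner B to the LUMO of partner A at B3LYP-D3(BJ)/def2-SVP, 7.5 eV, are about the same. Counting the charge on each partner, partner A has given up 0.22 e of charge at the transition state, and partner B has taken up 0.22 e of charge at the transition state.

That brings us to the climb. Unless something else is named, an energy here is an electronic energy with zero-point energy at M06-2X/def2-TZVP on geometries from B3LYP-D3(BJ)/def2-SVP in the gas phase and a barrier is counted from the separated molecules. For this step the calculation gives a barrier that comes to 34.0 kcal/mol in electronic energy with zero-point energy above the separated molecules at M06-2X/def2-TZVP//B3LYP-D3(BJ)/def2-SVP in the gas phase. Past the saddle point, the step ends with a reaction energy that comes to -43.9 kcal/mol in electronic energy with zero-point energy between the separate, relaxed molecules of the two sides at M06-2X/def2-TZVP//B3LYP-D3(BJ)/def2-SVP in the gas phase.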